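I start from what the forecaster had in hand. It saw the drawn structures, the list of bonds that change, the method and the question. It saw no computed energy and no computed length.

The reactant is `[H]/N=[CH:1]/[O:7][C:8](=O)[NH2:9]`. C1 is bonded to O7. O7 is bonded to C8. C8 carries the amino nitrogen N9. The products are `O=[C:8]=[O:7]` and `[NH-][CH+:1][NH2:9]`. I go through the bonds one by one. N9-C1 forms. N9-C8 breaks. O7-C1 breaks. The reacting atoms C1, O7, C8 and N9 make a ring of four atoms at the transition state. That is all the drawing gives me.

Now the forecaster's line of thought. The forecaster reasoned that the lone pair on N9 could attack C1. It thought that O7 would leave easily because it is pushed into carbon dioxide at the same moment. The forecaster argued that a ring this tight should give poor angles for orbital overlap, and that three bonds would have to reorganise at once. The forecaster concluded that the barrier should be large even with a favourable product side. The forecaster pictured the new bond from N9 to C1 as still long at the saddle point, and it thought the bond from O7 to C1 would already be stretched. The forecaster judged bond making and bond breaking to be comparably advanced. It reasoned that the drive from carbon dioxide would be moderate and that the saddle point should therefore be central.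

I turn to the optimised geometry. I take the new bond. The saddle point has N9-C1 at 1.78 Å at the transition state. On this distance, the forecast of 1.90 Å for N9-C1 is 0.12 Å longer than the calculated value and counts as a hit. I move to the bond from oxygen. It starts with O7-C1 at 1.34 Å at the reactant end of the path. The optimised saddle point then has O7-C1 at 1.72 Å at the transition state. The forecast of 1.80 Å for O7-C1 is 0.08 Å longer than the calculated value and counts as a hit. For the third bond I note N9-C8 at 1.35 Å at the reactant end of the path and N9-C8 at 1.51 Å at the transition state.

How far has each bond come? A convention is needed: by bond order is meant the Wiberg bond order in the IAO basis, by charge the IAO charge, at B3LYP-D3(BJ)/def2-SVP. I go bond by bond. N9-C1 stands at 47% of its change in bond order at the transition state. N9-C8 stands at 35% of its change in bond order. O7-C1 stands at 54% of its change in bond order. On average the three forming and breaking bonds stand at 45% of their change in bond order. As for where the saddle point lies, the blind forecast that the transition state would be central holds: this is a central transition state.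

The energy remains. The convention comes with it: barriers are counted from the minimum at the reactant end of the path; unless something else is named they are given in electronic energy, in the gas phase, at ωB97M-V/def2-TZVP//B3LYP-D3(BJ)/def2-SVP. What does the step give back overall? The calculation finds a reaction energy of -9.5 kcal/mol in electronic energy between the minima at the two ends of the path at ωB97M-V/def2-TZVP//B3LYP-D3(BJ)/def2-SVP in the gas phase. How high is the climb? On the geometries optimised at B3LYP-D3(BJ)/def2-SVP, the saddle point's and those of the minima on both sides, the barrier in electronic energy above the minimum at the reactant end of the path in the gas phase comes to 54.0 kcal/mol at B3LYP-D3(BJ)/def2-SVP, 53.9 kcal/mol at M06-2X/def2-TZVP and 51.7 kcal/mol at ωB97M-V/def2-TZVP. Against that last value, the blind forecast of 42.0 kcal/mol for the barrier in electronic energy above the minimum at the reactant end of the path at ωB97M-V/def2-TZVP//B3LYP-D3(BJ)/def2-SVP in the gas phase lies 9.7 kcal/mol under the calculated value.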